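Start with what the forecaster could see, and what was hidden. On view were the drawn structures, the bonds that change, the method and the medium. Hidden was every number of the calculation. You are in the same position for now. Look at the structures with me.

The reactant is `C[CH:2]([N:8]1[CH2:7][CH2:1]1)[CH3:5]`. A three-membered ring holds N8, C7 and C1, and N8 carries an isopropyl group whose middle carbon is C2. One of the methyl carbons on C2 is C5. The products are `C/[CH:2]=[N:8]/[CH3:5]` and `[CH2:7]=[CH2:1]`. What has to happen? N8-C7 breaks and N8-C1 breaks, and the two methylene carbons leave as a molecule of their own. C5-C2 breaks and C5-N8 forms, which moves a methyl group from carbon to nitrogen. C2-N8 rises to a double bond, and C7-C1 rises to a double bond as well.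

How did the forecaster reason toward a barrier? The forecaster reasoned that ordinary single bonds would have to be given up before any new pi bonding could pay for them. It reasoned that opening the small ring would help somewhat, and that the leaving fragment should be a stable closed-shell molecule. The forecaster judged the methyl shift through a bridged arrangement over C2 and N8 to be costly in itself. It expected no help from charge. The barrier should therefore lie above those of simple pericyclic fragmentations.

And the geometry? The forecaster pictured the migrating methyl group roughly midway between its origin and its destination. It mistook the bond being given up for the weaker of the two, though a C-C single bond is normally stronger than a C-N one, and so reasoned that C5-C2 should be somewhat longer than C5-N8 at the saddle point. The forecaster thought that the ring bonds to nitrogen would be stretched but still partly there. With the methyl group midway and the leaving fragment only partly released, the transition state was expected to be central.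

Now to the optimised structures, and the migrating methyl group comes up for inspection. Where does it stand relative to its destination? The saddle point has C5-N8 at 1.89 Å at the transition state, against C5-N8 at 1.44 Å at the product end of the path. The blind forecast of 2.05 Å for C5-N8 at the transition state was 0.16 Å too long. Turn to the bond that ties the methyl group to its origin. The calculation finds C5-C2 at 1.53 Å at the reactant end of the path and C5-C2 at 1.62 Å at the transition state. On this distance, the forecast of 2.15 Å for C5-C2 was 0.53 Å too long.

What about the ring? Each ring bond to nitrogen starts out alike, with N8-C7 at 1.45 Å at the reactant end of the path and N8-C1 at 1.45 Å. At the saddle point you find N8-C7 at 2.77 Å at the transition state and N8-C1 at 2.71 Å.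

Lengths are one measure; bond orders are another, and they need a convention: the bond orders are of Wiberg's kind, in the IAO basis and the charges are IAO charges, at B3LYP-D3(BJ)/def2-SVP. For the ring bonds, N8-C7 stands at 95% of its change in bond order at the transition state, and N8-C1 stands at 94% of its change in bond order. Both bonds are closer to fully broken than the forecaster expected. The departing two-carbon unit shows a C7-C1 bond order of 1.96. For the methyl group, C5-N8 stands at 34% of its change in bond order, and C5-C2 stands at 24% of its change in bond order. The bond between C2 and N8 is described by a C2-N8 bond order of 1.29. Over the whole set, the four forming and breaking bonds have made 62% of their change in bond order on average, and the computed structure has a synchronicity of 0.65 at the transition state. That brings you to the place of the saddle point along the path: the blind forecast that the transition state would be central does not hold: this is a late transition state.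

Last comes the height of it all, and energies need their convention too: unless something else is named, an energy here is an electronic energy at ωB97M-V/def2-TZVP on geometries from B3LYP-D3(BJ)/def2-SVP in the gas phase, and a barrier is counted from the minimum at the reactant end of the path. How do the two ends of the path compare? Between them lies a reaction energy of 10.1 kcal/mol in electronic energy between the minima at the two ends of the path at ωB97M-V/def2-TZVP//B3LYP-D3(BJ)/def2-SVP in the gas phase. The geometry method by itself yields a 90.8 kcal/mol barrier in electronic energy above the minimum at the reactant end of the path at B3LYP-D3(BJ)/def2-SVP in the gas phase. A second functional on the same geometries returns a 91.4 kcal/mol barrier in electronic energy above the minimum at the reactant end of the path at M06-2X/def2-TZVP//B3LYP-D3(BJ)/def2-SVP in the gas phase. The third delivers an 87.7 kcal/mol barrier in electronic energy above the minimum at the reactant end of the path at ωB97M-V/def2-TZVP//B3LYP-D3(BJ)/def2-SVP in the gas phase. The blind forecast of 80.0 kcal/mol for the barrier in electronic energy above the minimum at the reactant end of the path at ωB97M-V/def2-TZVP//B3LYP-D3(BJ)/def2-SVP in the gas phase was 7.7 kcal/mol too low.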